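`CC(C)[C:4]1=[CH:8][CH2:10][S:5](=O)(=O)[CH2:6][CH:2]=[CH:7]1>>CC(C)/[C:4]([CH:8]=[CH2:10])=[CH:7]/[CH:2]=[CH2:6].O=[S:5]=O`

`N#Cc1cccc([C:4]2=[CH:8][CH2:10][S:5](=O)(=O)[CH2:6][CH:2]=[CH:7]2)c1>>N#Cc1cccc(/[C:4]([CH:8]=[CH2:10])=[CH:7]/[CH:2]=[CH2:6])c1.O=[S:5]=O`

The two reactions shown share their class: either one, taken from left to right as drawn, is a cheletropic loss of sulfur dioxide from a 2,7-dihydrothiepine 1,1-dioxide to a hexa-1,3,5-triene whose middle double bond is cis along the chain.

The isopropyl member and the 3-cyanophenyl member share one ring: on the left-hand side each has a single molecule, a seven-membered ring of six carbons and one sulfur atom that bears two oxygens. The ring sulfur is S5, and its neighbours are the methylene carbons C10 and C6. C10 is joined to C8 and C6 to C2; the ring double bonds are C8-C4 and C7-C2, and C4 and C7 are linked by a single bond. On the right-hand side of each reaction stand two molecules: sulfur dioxide, which holds S5, and an open chain of six carbons in the sequence C10, C8, C4, C7, C2, C6. Two bonds break: C10-S5 and C6-S5. On the right-hand side, C10-C8 rises to a double bond, C4-C7 rises to a double bond and C2-C6 rises to a double bond, while C8-C4 drops to a single bond and C7-C2 drops to a single bond.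

The one group that is changed stands on C4, on both sides: an isopropyl group in the isopropyl member, a 3-cyanophenyl group in the 3-cyanophenyl member. C4 is an atom whose bonds change, as an end of C8-C4 and of C4-C7. C8 separates C4 from C10, and C7 and C2 separate C4 from C6. In the 3-cyanophenyl group, the cyano group stands on the benzene ring, meta to the carbon bonded to C4.

Reactants and products keep the structures optimised at B3LYP-D3(BJ)/def2-SVP, at whichever level their energy is computed; what is compared throughout is the electronic reaction energy in the gas phase; a difference of 1.0 kcal/mol or less is too close to call; above that, the lower reaction energy is the more negative or less positive one; a reaction energy is, for both members, the difference between the separate, relaxed molecules of the two sides, left-hand side subtracted from right-hand side.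

At M06-2X/def2-TZVP, 22.5 kcal/mol is computed as the reaction energy of the isopropyl member, 21.0 kcal/mol as that of the 3-cyanophenyl member; the difference comes to 1.5 kcal/mol, and the lower value belongs to the 3-cyanophenyl member.

Taken at ωB97M-V/def2-TZVP, the reaction energy is 22.7 kcal/mol in the isopropyl member's case and 21.0 kcal/mol in the 3-cyanophenyl member's: the 3-cyanophenyl member is lower in reaction energy by 1.7 kcal/mol.

Subtracting the isopropyl member's reaction energy from the 3-cyanophenyl member's gives the energy of a formal exchange: the 3-cyanophenyl member's reaction forwards, the isopropyl member's backwards.

Between M06-2X/def2-TZVP and ωB97M-V/def2-TZVP the shifts in reaction energy are +0.2 kcal/mol for the isopropyl member, 0.0 kcal/mol for the 3-cyanophenyl member: the difference goes from -1.5 kcal/mol to -1.7 kcal/mol, a change of 0.2 kcal/mol.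

For this class the count runs over 128 pairs, which draw on 92 reactions: a pair's difference changes by a median of 0.2 kcal/mol, against 0.1 kcal/mol for a reaction energy alone, both as sizes; in eight pairs out of ten the change is 0.4 kcal/mol or less; for the 71 pairs that can be ranked at M06-2X/def2-TZVP, the ranking at ωB97M-V/def2-TZVP is the same in 67, reversed in none and too close to call in 4; this pair is part of that count.

If a further pair from the class is to be judged, take the difference as it stands at M06-2X/def2-TZVP and use that value at ωB97M-V/def2-TZVP: eight pairs out of ten stay within 0.4 kcal/mol; the ranking is kept in 67 of 71 ranked pairs; single reaction energies are shifted no more than differences in this class: 0.1 kcal/mol against 0.2 kcal/mol in the median; what is measured is the change of level, not the error of either level.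

In this pair the difference changes by 0.2 kcal/mol, within the rule's 0.4 kcal/mol; the 3-cyanophenyl member stays the lower member, at M06-2X/def2-TZVP and at ωB97M-V/def2-TZVP.

How often such an estimate holds was counted on some computed cases of the class; for further cases it may hold less often.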